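What does it do to a six-membered hydrogen transfer and fragmentation when the group on the carbon that gives up the hydrogen is changed from methyl to hydroxy?

The methyl member starts from `CCCCC#N`, the hydroxy member from `N#CCCCO`. Written with labels, the step of the methyl member is `C[CH2:8][CH2:6][CH2:5][C:2]#[N:9]>>C[CH:8]=[CH2:6].[NH:9]=[C:2]=[CH2:5]`. H8 leaves C8 and goes to the nitrile nitrogen N9, and the chain comes apart between C6 and C5. N9-H8 forms, C8-H8 breaks, C6-C5 breaks. The six reacting atoms close a ring at the transition state. One fragment is an alkene that keeps the varied group, `C=CC` in one case and `C=CO` in the other. The second fragment, `C=C=N`, is common to both.

Where does the varied group sit? It stands on C8 itself, an atom that gives up a bond in the step.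

How high is the barrier, and which way does the change move it? For all energies that come now, the level is ωB97M-V/def2-TZVP//B3LYP-D3(BJ)/def2-SVP in the gas phase and the energies are given in electronic energy, unless something else is named; a barrier is counted from the minimum at the reactant end of the path. At this level of theory, going from the methyl member to the hydroxy member raises the barrier by 1.4 kcal/mol, from 72.6 kcal/mol to 74.0 kcal/mol.

What does the ring look like at each saddle point? C8 bears the group. C8-H8 is the bond to ask about at the start, then the C6-C5 bond next to it, then N9-H8 at the other side of the ring. For the words on charge and on progress, the charges are IAO charges and the bond orders are of Wiberg's kind, in the IAO basis, at B3LYP-D3(BJ)/def2-SVP. The calculation gives lengths of 1.23 Å for N9-H8 and 1.47 Å for C8-H8 and 2.31 Å for C6-C5 at the transition state of the methyl member. For the other compound it gives lengths of 1.22 Å for N9-H8 and 1.49 Å for C8-H8 and 2.28 Å for C6-C5 at the transition state of the hydroxy member. Set side by side at this level, the two members are about the same in the N9-H8 distance, the C8-H8 distance, the C6-C5 distance, the charge on H8, the charge on C5 and the charge on N9, all at the transition state.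

How evenly do the two breaking bonds go? According to the computed bond orders, C8-H8 and C6-C5 are about equally far along at the transition state of the methyl member, and C8-H8 and C6-C5 are about equally far along at the transition state of the hydroxy member. As for the place of the saddle point on the path, the calculation finds that the transition state is late in both members.

Which reacting atoms carry a different charge in the two members? On the substituted carbon, the calculation finds that the charge on C8 at the transition state of the methyl member, -0.23 e, is more negative than that at the transition state of the hydroxy member, -0.04 e. On its neighbour in the new alkene, this level gives that the charge on C6 at the transition state of the methyl member, -0.23 e, is more positive than that at the transition state of the hydroxy member, -0.26 e.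

Where does the step end? By the calculation, the reaction energy in electronic energy between the minima at the two ends of the path at ωB97M-V/def2-TZVP//B3LYP-D3(BJ)/def2-SVP in the gas phase for the methyl member, 45.6 kcal/mol, is higher than that for the hydroxy member, 42.0 kcal/mol.

Which of these quantities come with the lower barrier in this pair? In this pair the lower barrier at ωB97M-V/def2-TZVP goes with the more negative charge on C8 at the transition state. In this pair the lower barrier goes with the more positive charge on C6 at the transition state. In this pair the lower barrier goes with the higher reaction energy between the minima at the two ends of the path.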